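How high is the barrier of this step, `O=[C:4]=[CH:1]/[CH:8]=[C:5](/C1CCCC1)[CH:6]=[CH2:7]>>O=[C:4]1[CH2:7][CH:6]=[C:5](C2CCCC2)[CH:8]=[CH:1]1`, and what allowance does a next step of its kind need?

Look at the two ends of the chain. C4 is the central carbon of the ketene, with one double bond to oxygen and another to C1, and it bears no hydrogen. C7 is the terminal methylene of the vinyl group on C5. C5 also bears the cyclopentyl group, while C1, C8 and C6 each carry one hydrogen. The step drawn here, read from left to right, is a six-electron ring closure of a dienylketene to a cyclohexa-2,4-dienone.

The reactant is an open chain of six carbons in the sequence C4, C1, C8, C5, C6, C7, with double bonds at C4-C1, C8-C5 and C6-C7 and single bonds at C1-C8 and C5-C6. The new bond C4-C7 forms between the two chain ends. C4-C1 drops to a single bond, as do C8-C5 and C6-C7. C1-C8 rises to a double bond, and C5-C6 rises to a double bond. The product is a six-membered carbon ring: C4 is now its ketone carbon, bonded to C1 and C7, and C7 is a ring methylene between C4 and C6.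

Counted from the reactant at its lowest located minimum: electronic energies, gas phase, geometries from B3LYP-D3(BJ)/def2-SVP throughout. 13.5 kcal/mol at M06-2X/def2-TZVP, 12.5 kcal/mol at ωB97M-V/def2-TZVP: this step's barrier moves by -1.0 kcal/mol between the two. Eight of ten of the 115 steps of its class computed alike show a move between -1.1 kcal/mol and -0.4 kcal/mol, with a median of -0.7 kcal/mol: this step lies inside that span. A next step of this class computed alike: its barrier at M06-2X/def2-TZVP plus the class's median, give or take 0.4 kcal/mol, is what to expect at ωB97M-V/def2-TZVP: it held in eight of ten or more of these steps. For this step the sum of 13.5 kcal/mol and the median is 12.8 kcal/mol; the barrier at ωB97M-V/def2-TZVP is 12.5 kcal/mol, 0.3 kcal/mol away, within the allowance; without the median the distance is 1.0 kcal/mol. This step is one of the 115 steps counted.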